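Look at the two partners before you think about any energy. The first, `[CH:1]#[N+:3][NH-:4]`, is a chain of three heavy atoms: C1 carries one hydrogen, N3 sits in the middle with the formal positive charge, and N4 carries one hydrogen and the formal negative charge. The second, `COB(OC)[C:6]#[CH:5]`, is an alkyne whose C5 bears only hydrogen and whose C6 bears a boron atom with two methoxy groups. What has to happen on the way to `COB(OC)[c:6]1[nH:4][n:3][cH:1][cH:5]1`? C1-C5 forms and N4-C6 forms, and that closes a ring; at the transition state the reacting atoms form a ring of five atoms.

What would you say about the energies from the drawings alone? The forecaster reasoned that N4 is the nucleophilic end of the three-atom partner and that C1 is its electrophilic end. It reasoned that the empty orbital on boron leaves C6 the electron-poorer alkyne carbon, so that each end should meet a suitable carbon, but that premise is mistaken: the empty orbital makes the far carbon, C5, the electron-poorer one. The forecaster judged the three-atom partner reactive and rich in energy, so the climb was expected to be easy. For the reaction energy, the forecaster argued that two pi bonds would be traded for two sigma bonds. It thought that an unstable partner would be used up and a stabilised ring gained, so a strong release of energy was expected.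

Now you need a convention: energies are given in electronic energy at ωB97M-V/def2-TZVP//B3LYP-D3(BJ)/def2-SVP in the gas phase, unless something else is named, and a barrier is counted from the complex of the two partners. How high is the climb? The saddle point stands behind a 9.7 kcal/mol barrier in electronic energy above the complex of the two partners at ωB97M-V/def2-TZVP//B3LYP-D3(BJ)/def2-SVP in the gas phase. On that height, the blind forecast of 9.0 kcal/mol for the barrier in electronic energy above the complex of the two partners at ωB97M-V/def2-TZVP//B3LYP-D3(BJ)/def2-SVP in the gas phase came out 0.7 kcal/mol too low, which counts as a hit. The far end of the path has a reaction energy in electronic energy between the minima at the two ends of the path at ωB97M-V/def2-TZVP//B3LYP-D3(BJ)/def2-SVP in the gas phase that comes to -104.5 kcal/mol. The blind forecast of -73.0 kcal/mol for the reaction energy in electronic energy between the minima at the two ends of the path at ωB97M-V/def2-TZVP//B3LYP-D3(BJ)/def2-SVP in the gas phase came out 31.5 kcal/mol too high.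

Is that the one number you can quote for this saddle point? Keep the geometries and change the level: on the geometries optimised at B3LYP-D3(BJ)/def2-SVP, the saddle point's and those of the minima on both sides, the barrier in electronic energy above the complex of the two partners in the gas phase comes to 8.1 kcal/mol at B3LYP-D3(BJ)/def2-SVP, 10.0 kcal/mol at B3LYP/6-31G(d), 7.1 kcal/mol at PBE0-D3(BJ)/def2-SVP, 7.8 kcal/mol at PBE0-D3(BJ)/def2-TZVP and 9.7 kcal/mol at ωB97M-V/def2-TZVP. Take each shift in turn against the geometry's own level. To begin, in electronic energy in the gas phase, the change from B3LYP-D3(BJ)/def2-SVP to B3LYP/6-31G(d)//B3LYP-D3(BJ)/def2-SVP raises the barrier, counted from the complex of the two partners, by 1.8 kcal/mol. Next, in electronic energy in the gas phase, the change from B3LYP-D3(BJ)/def2-SVP to PBE0-D3(BJ)/def2-SVP//B3LYP-D3(BJ)/def2-SVP moves the barrier, counted from the complex of the two partners, by 1.0 kcal/mol, which counts as about the same. With the other basis set, in electronic energy in the gas phase, the change from B3LYP-D3(BJ)/def2-SVP to PBE0-D3(BJ)/def2-TZVP//B3LYP-D3(BJ)/def2-SVP moves the barrier, counted from the complex of the two partners, by 0.4 kcal/mol, which counts as about the same.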